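Let us put the step on the board: `C/[CH:6]=[CH:9]/[CH2:8][B:7](C)C>>C[C@H:6]([CH:9]=[CH2:8])[B:7](C)C`. On seeing these structures, the forecaster reasoned that the empty p orbital on B7 would interact with the pi system of the C6-C9 double bond. As drawn, from left to right, this step is a 1,3-borotropic shift of an allylboron compound.

Let us read the drawing with care. B7 carries two methyl groups and is joined to C8 on the left side of the arrow. C6 carries a methyl group and is double-bonded to C9. On the right side of the arrow B7 is joined to C6, which still carries its methyl group, and the double bond lies between C9 and C8. So B7-C6 forms and B7-C8 breaks, while C9-C6 drops to a single bond and C8-C9 rises to a double bond.

What should the passage of boron look like? The forecaster pictured B7 bridging C6 and C8 in a cyclic arrangement. It reasoned that the vacant orbital on boron would make the shift an allowed process. The forecaster argued that the two methyl groups on boron would donate only weakly, and that the Lewis acidity of B7 would stay largely intact. It concluded that this acidity would keep the barrier from climbing.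

Next come the two ends of the step. The reactant has an internal alkene and the product a terminal vinyl group. The forecaster judged that the vinyl group would be less stabilised, and it expected a mild gain from boron on a secondary carbon. It reasoned that the balance would be slightly uphill, and that the transition state would therefore be central. The forecaster expected both bonds to boron to remain long and partial, with B7-C6 a little shorter than B7-C8. It thought the methyl group on C6 would keep that difference small, and that the result would be a nearly symmetric bridge.

Now we turn to the calculation, and we take the geometry up front. The computed transition state carries a single imaginary frequency of 263i cm-1. What moves in that mode? Of the stretching of the two forming and breaking bonds in the imaginary mode, B7-C8 makes up 74%, and of the stretching of the two forming and breaking bonds in the imaginary mode, B7-C6 makes up 26%.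

We stay with the bond that breaks. The reactant has B7-C8 at 1.59 Å at the reactant end of the path, and the transition state has B7-C8 at 1.92 Å at the transition state. The forecast of 2.22 Å for B7-C8 is 0.30 Å longer than the calculated value.

Now the bond that forms, taken from the other end of the path. The product has B7-C6 at 1.59 Å at the product end of the path, and the transition state has B7-C6 at 1.76 Å at the transition state. The forecast of 2.15 Å for B7-C6 is 0.39 Å longer than the calculated value.

Lengths tell us where the atoms stand; for the electrons we need a convention. The charges are IAO charges and the bond orders are of Wiberg's kind, in the IAO basis, at B3LYP-D3(BJ)/def2-SVP. We watch boron and the carbon it leaves. The reactant has B7 with a charge of 0.35 e at the reactant end of the path and C8 with a charge of -0.38 e. The transition state has B7 with a charge of 0.19 e at the transition state and C8 with a charge of -0.30 e.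

Now the bond orders at that same point. The two bonds to boron show a bond order of 0.65 for B7-C6 and a bond order of 0.52 for B7-C8. The carbon frame shows a bond order of 1.36 for C8-C9 and a bond order of 1.19 for C9-C6. How far has each bond come? B7-C6 has made 67% of its change in bond order, and B7-C8 has made 49% of its change in bond order. B7-C6 is further along than B7-C8 at the transition state. On average the two forming and breaking bonds stand at 58% of their change in bond order at the transition state. The blind forecast that the transition state would be central holds: this is a central transition state.

That leaves the height of the climb, and for that we fix our terms. Energies are given in free energy (low modes after Grimme, 1 M) at ωB97M-V/def2-TZVP//B3LYP-D3(BJ)/def2-SVP in the gas phase, unless something else is named, and a barrier is counted from the minimum at the reactant end of the path. We ask about the medium next. Going from the gas phase to the SMD (solvation model based on density) continuum model of acetonitrile at B3LYP-D3(BJ)/def2-SVP, in electronic energy, moves the barrier, counted from the reactant at its lowest located minimum, by 0.6 kcal/mol, which counts as about the same. Now the whole row of barriers. The barrier in free energy (low modes after Grimme, 1 M) above the minimum at the reactant end of the path in the gas phase, always with the saddle point and the minima on both sides as optimised at B3LYP-D3(BJ)/def2-SVP, comes to 17.7 kcal/mol at B3LYP-D3(BJ)/def2-SVP, 19.5 kcal/mol at B3LYP-D3(BJ)/def2-TZVP, 13.9 kcal/mol at M06-2X/def2-TZVP, 16.4 kcal/mol at ωB97X-D/def2-TZVP and 15.3 kcal/mol at ωB97M-V/def2-TZVP. The blind forecast of 16.0 kcal/mol for the barrier in free energy (low modes after Grimme, 1 M) above the minimum at the reactant end of the path at ωB97M-V/def2-TZVP//B3LYP-D3(BJ)/def2-SVP in the gas phase lies 0.7 kcal/mol over the calculated value and counts as a hit.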